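In `COC(=O)[C:3]#[N+:5][N-:8]C.CC(=O)[N:4]=[C:6]=O>>COC(=O)[c:3]1[n:5][n:8](C)[c:6](=O)[n:4]1C(C)=O`, I have to make C3-N4 and N8-C6, and nothing has to break outright. The step drawn here, read from left to right, is a 1,3-dipolar cycloaddition of a nitrile imine to an isocyanate. Partner A is `C[N-:8][N+:5]#[C:3]C(=O)OC`, which bears C3, N5 and N8, and partner B is `CC(=O)[N:4]=[C:6]=O`, which bears N4 and C6.

I read the atoms. C3 carries the ester group and has a triple bond to N5. N5 bears the formal positive charge. N8 bears the formal negative charge and a methyl group. In the other molecule, N4 carries the acetyl group and has a double bond to C6. C6 has its double bond to oxygen. The product has a ring of five atoms. I walk round it: C3, N5, N8, C6, N4, back to C3.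

Three questions now. Which way do the electrons go? How far has each new bond come at the saddle point? How high is the climb?

I begin with the frontier orbitals. The computed values are the HOMO of partner A at -6.5 eV at B3LYP-D3(BJ)/def2-SVP and the LUMO of partner B at -1.3 eV at B3LYP-D3(BJ)/def2-SVP. For the other pairing I take the HOMO of partner B at -7.8 eV at B3LYP-D3(BJ)/def2-SVP and the LUMO of partner A at -1.3 eV at B3LYP-D3(BJ)/def2-SVP. I set the two crossings side by side: the gap from the HOMO of partner B to the LUMO of partner A at B3LYP-D3(BJ)/def2-SVP, 6.6 eV, is larger than the gap from the HOMO of partner A to the LUMO of partner B at B3LYP-D3(BJ)/def2-SVP, 5.2 eV.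

Now the atoms that meet. I fix the terms: the charges are IAO charges and the bond orders are of Wiberg's kind, in the IAO basis, at B3LYP-D3(BJ)/def2-SVP. In the calculation, N8 has a charge of -0.21 e on N8 at the reactant end of the path and then a charge of -0.11 e on N8 at the transition state. Its partner C6 has a charge of 0.55 e on C6 at the reactant end of the path and then a charge of 0.50 e on C6 at the transition state.

On to the transition state. There the reacting atoms form a ring of five atoms. How long are the new bonds? The optimised structure has 2.58 Å for C3-N4 and 1.85 Å for N8-C6. The end of the path has C3-N4 at 1.39 Å at the product end of the path and N8-C6 at 1.38 Å.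

Which of the two new bonds has come further? At the transition state, N8-C6 is further along than C3-N4. I check the bond orders and find N8-C6 with a bond order of 0.44 at the transition state and C3-N4 with a bond order of 0.12. As for progress, N8-C6 has made 38% of its change in bond order, while C3-N4 has made 11% of its change in bond order. On average the two forming bonds stand at 24% of their change in bond order, and the transition state is early. I also note a synchronicity of 0.44 at the transition state.

What about the bonds already in place? The same structure has C3-N5 with a bond order of 2.12 at the transition state, N5-N8 with a bond order of 1.44 and N4-C6 with a bond order of 1.58. The path runs in one stage.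

Now the height. Here the level is ωB97M-V/def2-TZVP//B3LYP-D3(BJ)/def2-SVP in the gas phase, energies are told in electronic energy and a barrier is measured from the separated molecules, save where something else is named. The calculation gives a barrier of 11.0 kcal/mol in electronic energy above the separated molecules at ωB97M-V/def2-TZVP//B3LYP-D3(BJ)/def2-SVP in the gas phase.

Where does the step end? The computed end point is a -78.8 kcal/mol reaction energy in electronic energy between the separate, relaxed molecules of the two sides at ωB97M-V/def2-TZVP//B3LYP-D3(BJ)/def2-SVP in the gas phase.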